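`C[c:1]1[n:2][n:7][cH:5][n:11][n:8]1.CS(=O)(=O)[C:10](C)=[CH2:9]`

The forecaster thought of a cycloaddition the moment it saw the two structures: the ring would offer its carbons C1 and C5 to the double bond of the other molecule. Partner A is `C[c:1]1[n:2][n:7][cH:5][n:11][n:8]1`, which bears C1, N2, C5, N7, N8 and N11, and partner B is `[CH2:9]=[C:10](C)S(C)(=O)=O`, which bears C9 and C10. Reading the drawings as any chemist would, C10 carries a methyl and the methylsulfonyl group, C1 carries a methyl, C5 carries a hydrogen, and C9 is a methylene end. Two new bonds form, C1-C10 and C5-C9, and the product is a bridged bicycle with C1 and C5 at the bridgeheads. N2-N7 and N8-N11 rise to double bonds. C1-N2, C1-N8, N7-C5, N11-C5 and C10-C9 drop to single bonds.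

The forecaster reasoned that a ring like partner A would want an electron-rich alkene, and it reasoned that the sulfonyl group would drain the double bond of partner B. It thought the orbital match would be poor in both directions, and it expected the barrier to carry that cost. The two new bonds should be unequal at the transition state. The forecaster reasoned that C1 and C10 would be the reluctant pair, and it expected C1-C10 to stay long. It reasoned that C9 would bond readily to C5 because conjugation with the sulfonyl group should leave that methylene end short of electrons, so C5-C9 should be shorter than C1-C10. The forecaster judged that the transition state would be central, midway in bond-forming progress.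

Now for the calculation, and its ground rules: barriers are counted from the complex of the two partners; unless something else is named they are given in electronic energy, in the gas phase, at ωB97M-V/def2-TZVP//B3LYP-D3(BJ)/def2-SVP. In the calculation, the path runs in one stage. Looking at the frontier orbitals of the two molecules, the gap from the HOMO of partner A to the LUMO of partner B at B3LYP-D3(BJ)/def2-SVP, 5.7 eV, is larger than the gap from the HOMO of partner B to the LUMO of partner A at B3LYP-D3(BJ)/def2-SVP, 4.6 eV. The cost of reaching the saddle point splits into bending each molecule and the contact between them: the 19.2 kcal/mol of electronic energy to distort partner A, the 17.6 kcal/mol of electronic energy to distort partner B and the electronic interaction energy of -25.8 kcal/mol between them add up to the barrier of 11.0 kcal/mol in electronic energy above the separated molecules at B3LYP-D3(BJ)/def2-SVP in the gas phase. The figure to carry to the bench notebook is a 24.1 kcal/mol barrier in electronic energy above the complex of the two partners at ωB97M-V/def2-TZVP//B3LYP-D3(BJ)/def2-SVP in the gas phase. The blind forecast of 24.0 kcal/mol for the barrier in electronic energy above the complex of the two partners at ωB97M-V/def2-TZVP//B3LYP-D3(BJ)/def2-SVP in the gas phase came out 0.1 kcal/mol too low, which counts as a hit. For the step as a whole there is a -17.4 kcal/mol reaction energy in electronic energy between the minima at the two ends of the path at ωB97M-V/def2-TZVP//B3LYP-D3(BJ)/def2-SVP in the gas phase.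

Now the two new bonds at the saddle point. The optimised structure has C1-C10 measuring 2.34 Å at the transition state. The forecast of 2.45 Å for C1-C10 came out 0.11 Å too long, which counts as a hit. The other new bond appears as C5-C9 measuring 2.03 Å. The forecast of 2.15 Å for C5-C9 came out 0.12 Å too long, which counts as a hit. For scale, the finished bonds in the product are C1-C10 measuring 1.57 Å at the product end of the path and C5-C9 measuring 1.54 Å.

Next comes the bookkeeping for bonds and atoms: bond orders are Wiberg bond orders in the IAO basis and charges are IAO charges, at B3LYP-D3(BJ)/def2-SVP. How far have the bonds come? The new pair shows C1-C10 with a bond order of 0.29 at the transition state and C5-C9 with a bond order of 0.43. Around the ring stand C1-N8 with a bond order of 1.22, C1-N2 with a bond order of 1.24 and N7-C5 with a bond order of 1.23, along with N11-C5 with a bond order of 1.20. The two links between nitrogens show N8-N11 with a bond order of 1.62 and N2-N7 with a bond order of 1.58, and the alkene carbons show C10-C9 with a bond order of 1.47. Electrons have moved between the molecules as well: partner A has taken up 0.10 e of charge at the transition state, and partner B has given up 0.10 e of charge at the transition state. C1-C10 stands at 31% of its change in bond order at the transition state, and C5-C9 stands at 45% of its change in bond order. On average the two forming bonds stand at 38% of their change in bond order, with a synchronicity of 0.82 at the transition state. The blind forecast that the transition state would be central does not hold: the saddle point is early.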